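Note to self on the tetrazole step. Start at the reactant end of the path, where no bond has begun to change and everything is still one molecule. The step as drawn, with labels, is `CC(=O)Oc1ccccc1-[n:6]1[n:1][n:3][c:4](C)[n:8]1>>CC(=O)Oc1ccccc1[N-:6][N+:8]#[C:4]C.[N:1]#[N:3]`. As drawn, from left to right, this step is a loss of dinitrogen from a 2,5-disubstituted tetrazole to a nitrile imine.

Walk round the heterocycle on the left. The tetrazole is a five-membered ring of four nitrogens and one carbon. Going round from the nitrogen that carries the aryl group, N6 is bonded to N1, N1 to N3, N3 to C4, C4 to N8, and N8 closes the ring back to N6. Now the substituents. C4, the one ring carbon, carries a methyl group. N6 carries a benzene ring, attached through a ring carbon. The neighbouring carbon of that benzene ring, the ortho position, carries an acetate ester group, attached through its ester oxygen. N1, N3 and N8 carry no substituent at all.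

Now compare the two sides atom by atom. On the right, N1 and N3 are bonded to each other and to nothing else: they are the dinitrogen molecule, drawn with a triple bond. To free that pair, two ring bonds must break: C4-N3 breaks, and N6-N1 breaks. Both belong to this one step. No bond forms between atoms that were unbonded in the tetrazole. What stays behind is an open chain in which the atoms keep their old sequence: N6 is bonded to N8, and N8 to C4. In that chain, C4-N8 is drawn as a triple bond, and N1-N3 is drawn as a triple bond in the departing molecule. The drawn chain has formal charges: a minus on N6 and a plus on N8, so the species is neutral overall. The substituents stay where they were. The methyl group is still on C4, which now has N8 as its one other bonding partner. The aryl group is still on N6, and the ester group is drawn the same on both sides.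

Counted from the minimum at the reactant end of the path, the energies are electronic, at B3LYP-D3(BJ)/def2-SVP in the gas phase; how far a bond has come is measured by the share made of its change in Wiberg bond order from end to end of the path. 37.5 kcal/mol up to the saddle point, +16.6 kcal/mol from end to end of the path. The saddle point has C4-N3 at 1.79 Å (bond order 0.53) and N6-N1 at 2.19 Å (bond order 0.30). 68%: so far, on the mean, the two breaking bonds have come at the saddle point; over 74 steps of the class, computed alike, the median is 68%, and the middle eight tenths run from 67% to 71%: this step lies at that median. Halved at the median of their reaction energies, +20.4 kcal/mol, these steps show a median of 68% at the saddle points of the less uphill half and of 69% in the other half: within a point of each other: in this class the two halves do not part; this step is of the less uphill half. Over 87 classes computed alike the classes' saddle points lie at a median of 27% in the most downhill third of the classes, by their median reaction energies (-107.9 kcal/mol to -31.5 kcal/mol), of 39% in the middle third and of 51% in the third at the uphill end (-9.5 kcal/mol to +39.7 kcal/mol); this step's class, at +20.4 kcal/mol, stands in the last third; for related steps textbooks know this direction, the more downhill the earlier the saddle point, as the Hammond postulate. Eight of ten or more of the steps of this step's class keep within 3 points of its median; allow for as much on a next step of the class.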